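Student: How much does the barrier of this step depend on the level of theory?

Tutor: Start with the bonds that have to be made in `CC[C:7]#[N+:1][CH2-:6].C[C:5]#[C:2]c1ccoc1>>CC[C:7]1=[N:1][CH2:6][C:5](C)=[C:2]1c1ccoc1`: C7-C2 and C6-C5 are the two new bonds, and the drawing shows no bond that breaks. Read the left side atom by atom. C7 carries the ethyl group and is triple-bonded to N1, which bears the positive formal charge. C6 is the methylene end on N1, and it bears the negative formal charge. In the alkyne, C2 carries the furan ring and C5 carries the methyl group. C2-C5 and N1-C7 are each drawn as a triple bond on the left and as a double bond on the right. The product has a five-membered ring, closed through N1, C6, C5, C2 and C7. The step drawn here, read from left to right, is a 1,3-dipolar cycloaddition of a nitrile ylide to an alkyne.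

The saddle point and the minima on both sides were optimised at B3LYP-D3(BJ)/def2-SVP. Every other level here is a single point on those geometries. How high is the barrier at the geometry's own level? What do the other levels give? And how far does each of them stand from that first value?

Now the energies. Unless something else is named, barriers are counted from the separated molecules and given in electronic energy, in the gas phase, at B3LYP-D3(BJ)/def2-SVP. At the geometry's own level, the step carries a 7.7 kcal/mol barrier above the separated molecules, in electronic energy at B3LYP-D3(BJ)/def2-SVP in the gas phase. The first single point gives it a 10.9 kcal/mol barrier above the separated molecules, in electronic energy at M06-2X/def2-TZVP//B3LYP-D3(BJ)/def2-SVP in the gas phase. Two further single points share one functional and differ in basis set. With the first basis set, the step carries a 6.7 kcal/mol barrier above the separated molecules, in electronic energy at PBE0-D3(BJ)/def2-SVP//B3LYP-D3(BJ)/def2-SVP in the gas phase. With the second, it carries an 8.0 kcal/mol barrier above the separated molecules, in electronic energy at PBE0-D3(BJ)/def2-TZVP//B3LYP-D3(BJ)/def2-SVP in the gas phase.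

What about the two ends of the path? The geometry's own level gives a reaction energy of -90.5 kcal/mol between the separate, relaxed molecules of the two sides, in electronic energy at B3LYP-D3(BJ)/def2-SVP in the gas phase. Next comes a reaction energy of -89.5 kcal/mol between the separate, relaxed molecules of the two sides, in electronic energy at M06-2X/def2-TZVP//B3LYP-D3(BJ)/def2-SVP in the gas phase. The pair that shares a functional starts with a reaction energy of -101.1 kcal/mol between the separate, relaxed molecules of the two sides, in electronic energy at PBE0-D3(BJ)/def2-SVP//B3LYP-D3(BJ)/def2-SVP in the gas phase. Its second member gives a reaction energy of -96.9 kcal/mol between the separate, relaxed molecules of the two sides, in electronic energy at PBE0-D3(BJ)/def2-TZVP//B3LYP-D3(BJ)/def2-SVP in the gas phase.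

Back to the barrier, then: how far does each single point stand from the geometry's own value? Set against B3LYP-D3(BJ)/def2-SVP, M06-2X/def2-TZVP//B3LYP-D3(BJ)/def2-SVP raises the barrier, counted from the separated molecules, by 3.2 kcal/mol; both barriers are in electronic energy in the gas phase. Taking the pair in the same order, set against B3LYP-D3(BJ)/def2-SVP, PBE0-D3(BJ)/def2-SVP//B3LYP-D3(BJ)/def2-SVP moves the barrier, counted from the separated molecules, by 1.0 kcal/mol: the two values count as about the same; both barriers are in electronic energy in the gas phase. And for its second member, set against B3LYP-D3(BJ)/def2-SVP, PBE0-D3(BJ)/def2-TZVP//B3LYP-D3(BJ)/def2-SVP moves the barrier, counted from the separated molecules, by 0.3 kcal/mol: the two values count as about the same; both barriers are in electronic energy in the gas phase.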